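Study note to self, on this one step: `COC(=O)[C:2]1=[C:8](C(F)(F)F)[C@@H:6]2CC[C@H:5]1[C:1]2=[O:3]>>COC(=O)[C:2]1=[CH:5]CC[CH:6]=[C:8]1C(F)(F)F.[C-:1]#[O+:3]`.

The forecaster thought of C1 as a one-atom bridge spanning C5 and C6. As drawn, from left to right, this step is a cheletropic loss of carbon monoxide from a cyclic ketone to a diene.

Before any number comes in, here is what the drawing alone gives me. The reactant holds a six-membered ring with a carbonyl bridge across it. C1 carries O3 and is bonded to C5 and to C6. The ester group sits on C2 and the trifluoromethyl group sits on C8. C6-C1 and C5-C1 break, and carbon monoxide leaves. In the product drawing, C2-C5 rises to a double bond, C6-C8 rises to a double bond, C1-O3 rises to a triple bond, and C8-C2 drops to a single bond.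

Now the forecast, kept apart from the results. The forecaster reasoned that the ester group should stabilise partial negative or radical character at the C5 end better than the trifluoromethyl group would at the C8 end, which is probably mistaken, since the ester sits on the middle carbon of the allyl unit left by breaking C5-C1 and cannot delocalise that character. On the forecaster's reading C5-C1 would be the longer of the two breaking bonds at the transition state. The forecaster expected both bonds to be stretched well beyond a normal single bond and still short of separation. The forecaster judged that the transition state should sit around the middle of the path. The forecaster reasoned that the conjugation gained in the ring should lower the barrier.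

Over to the calculation, and first to what the saddle point looks like. The structure has a single imaginary frequency of 474i cm-1, and the path runs in one stage.

Start with the two bonds that break. The reactant has C6-C1 measuring 1.55 Å at the reactant end of the path and C5-C1 measuring 1.55 Å. Moving to the saddle point, the optimised structure has C6-C1 measuring 2.17 Å at the transition state. The forecast of 2.06 Å for C6-C1 came out 0.11 Å too short, which counts as a hit. The same structure also has C5-C1 measuring 2.04 Å. The forecast of 2.18 Å for C5-C1 came out 0.14 Å too long, which counts as a hit. But the guess that C5-C1 would be the longer of the two breaking bonds did not hold.

Next question: how far have these two bonds come? The bond orders are of Wiberg's kind, in the IAO basis and the charges are IAO charges, at B3LYP-D3(BJ)/def2-SVP. C6-C1 stands at 62% of its change in bond order at the transition state, while C5-C1 stands at 54% of its change in bond order. The two breaking bonds have made 58% of their change in bond order on average. On where the saddle point sits along the path, the blind forecast that the transition state would be central holds: the saddle point is central.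

Some detail for later use. The saddle point has a C6-C1 bond order of 0.34 at the transition state and a C5-C1 bond order of 0.42. The step carries a synchronicity of 0.93 at the transition state. Now the motion across the saddle. C6-C1 makes up 37% of the stretching of the two breaking bonds in the imaginary mode, and C5-C1 makes up 63% of the stretching of the two breaking bonds in the imaginary mode.

Around the ring, the saddle point has a C6-C8 bond order of 1.40 at the transition state, a C2-C5 bond order of 1.33 and a C8-C2 bond order of 1.32. The leaving unit has a C1-O3 bond order of 2.28. On its carbon the calculation has a charge of 0.40 e on C1 at the reactant end of the path, and then a charge of 0.21 e on C1 at the transition state.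

That leaves the energies, the part I most want to calibrate. Barriers are counted from the reactant at its lowest located minimum; unless something else is named they are given in free energy (low modes after Grimme, 1 atm), in the gas phase, at ωB97M-V/def2-TZVP//B3LYP-D3(BJ)/def2-SVP. Comparing the two sides of the equation, the calculation gives a reaction energy of -8.1 kcal/mol in free energy (low modes after Grimme, 1 atm) between the separate, relaxed molecules of the two sides at ωB97M-V/def2-TZVP//B3LYP-D3(BJ)/def2-SVP in the gas phase. For the climb itself, the computed value is a barrier of 33.2 kcal/mol in free energy (low modes after Grimme, 1 atm) above the reactant at its lowest located minimum at ωB97M-V/def2-TZVP//B3LYP-D3(BJ)/def2-SVP in the gas phase. The blind forecast of 22.0 kcal/mol for the barrier in free energy (low modes after Grimme, 1 atm) above the reactant at its lowest located minimum at ωB97M-V/def2-TZVP//B3LYP-D3(BJ)/def2-SVP in the gas phase came out 11.2 kcal/mol too low.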